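`C[C:6](C)=[O+:8][O-:1].CCC(C)(C)[SH:5]`

Two methyl groups sit on C6, and S5 is bonded to a carbon that carries two methyl groups and an ethyl group, in the reaction `C[C:6](C)=[O+:8][O-:1].CCC(C)(C)[SH:5]>>CCC(C)(C)[S:5][C:6](C)(C)[O:8][OH:1]`. As drawn, from left to right, this step is an addition of the S-H bond of a single thiol molecule across a carbonyl oxide, computed in the gas phase.

What is each molecule? On the left, `C[C:6](C)=[O+:8][O-:1]` is the carbonyl oxide: C6 is double-bonded to O8, which bears a formal positive charge, and O8 is single-bonded to the terminal O1, which bears a formal negative charge. Beside it, `CCC(C)(C)[SH:5]` is the thiol, with H5 on S5. On the right stands one neutral molecule, `CCC(C)(C)[S:5][C:6](C)(C)[O:8][OH:1]`, a chain that runs from the thiol's carbon skeleton through S5, C6, O8 and O1 to H5.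

Which bonds are new, and which are gone? C6-S5 forms and joins the two molecules. O1-H5 forms, and S5-H5 breaks: H5 passes from S5 to O1. C6-O8 drops to a single bond.

What stands at the reacting atoms on the product side? C6 has four single bonds, to two methyl carbons, S5 and O8. S5 has two bonds, both to carbon. O1 has two bonds, to O8 and the former H5.

One set of geometries, optimised at B3LYP-D3(BJ)/def2-SVP, serves both levels; all energies are electronic energies in the gas phase; each reaction energy is taken between the separate, relaxed molecules of the two sides. This step's reaction energy is -39.7 kcal/mol at M06-2X/def2-TZVP and -38.7 kcal/mol at ωB97M-V/def2-TZVP: the reaction energy shifts by +1.0 kcal/mol. Among the 92 steps counted for this class, the shift has its median at +0.9 kcal/mol; +0.7 kcal/mol to +1.2 kcal/mol holds eight of ten; this step, one of those counted, lies inside that span. On a further step of the class, the reaction energy at ωB97M-V/def2-TZVP is estimated as the one at M06-2X/def2-TZVP plus 0.9 kcal/mol, allowing 0.3 kcal/mol, as far as that span reaches from the median; it is the shift's spread that the margin measures: how near either level comes to the true value is another matter. For this step the rule yields -39.7 kcal/mol plus 0.9 kcal/mol, that is -38.8 kcal/mol, against -38.7 kcal/mol at ωB97M-V/def2-TZVP, a gap of 0.1 kcal/mol, inside the margin; if the 0.9 kcal/mol is left out, the gap comes to 1.0 kcal/mol.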